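Start with what stands on the reacting atoms as drawn. In `C=C[C:4]#[N+:5][O-:6]`, C4 carries a vinyl group and is triple-bonded to N5, and N5 carries O6. N5 has the formal plus charge and O6 the formal minus charge. So this molecule is a nitrile oxide with the vinyl group as its one substituent, and its two reacting ends are C4 and O6. In `COC(=O)[C:1](F)=[CH2:2]`, C1 carries a fluorine and a methyl ester group and is double-bonded to C2, a methylene end with two hydrogens. So this one is a methyl acrylate with fluorine on the carbon that bears the ester. One alkene carbon has two substituents and the other has none.

The whole step as drawn is `C=C[C:4]#[N+:5][O-:6].COC(=O)[C:1](F)=[CH2:2]>>C=C[C:4]1=[N:5][O:6][CH2:2][C@:1]1(F)C(=O)OC`. In this step, a new bond C4-C1 forms, a new bond O6-C2 forms, C4-N5 drops to a double bond and C1-C2 drops to a single bond. The substituted alkene carbon goes to the carbon end of the dipole, and the methylene end goes to the oxygen end.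

The product is `C=C[C:4]1=[N:5][O:6][CH2:2][C@:1]1(F)C(=O)OC`. It has a five-membered ring that runs C4, N5, O6, C2, C1 and back to C4, and the formal charges are gone. The vinyl group stays on C4, now a ring carbon next to N5, and its own carbon-carbon double bond is untouched. The fluorine and the ester group both stay on C1, now a ring carbon between C4 and C2. C1 thus carries four different groups and is drawn with one configuration. C2 is now the ring methylene, with C1 on one side and O6 on the other, and O6 links it to N5.

For this reaction's class there is a card, counted over 48 reactions that we computed ourselves; as drawn, each is a 1,3-dipolar cycloaddition of a nitrile oxide to an alkene, and each has a path that joins its two ends; all of them are computed here along the path that bonds the substituted carbon of the alkene to the carbon end of the dipole, pair a nitrile oxide with a 1,1-disubstituted alkene, and vary in the group on the nitrile oxide's carbon and in the group on the acrylate carbon that bears the ester. The level is ωB97M-V/def2-TZVP//B3LYP-D3(BJ)/def2-SVP in the gas phase, the energies are electronic, and a barrier counts from the separated molecules. The card's barriers have a median of 11.9 kcal/mol; eight of ten lie between 9.2 kcal/mol and 14.7 kcal/mol. How far such an estimate carries, the members show: left out in turn and given the median of the others, they are missed by 1.8 kcal/mol on the mean; for 58% of them the estimate lies within two kcal/mol. For this reaction the estimate, the median of the other members, is 11.8 kcal/mol. The barrier from the calculation itself is 13.9 kcal/mol. This barrier lies inside the span in which eight of ten of the card's barriers lie. The estimate came out 2.1 kcal/mol too low, a miss about as large as the card's mean error of 1.8 kcal/mol. At the saddle point, C4-C1 measures 2.20 Å to 2.29 Å in eight of ten of the card's reactions, 2.24 Å by the card's estimate and 2.22 Å in the calculation; O6-C2 measures 2.11 Å to 2.25 Å in eight of ten of the card's reactions, 2.20 Å by the card's estimate and 2.15 Å in the calculation. The saddle point is early, judged by how far the bond changes have come.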